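Bonds to make and break, read off the drawing: `CC[S:9]([CH2:6][CH3:8])=[N:3]S(=O)(=O)COC>>[CH2:8]=[CH2:6].CC[S:9][NH:3]S(=O)(=O)COC`. H8-N3 forms, H8-C8 and C6-S9 break, and C8-C6 rises to a double bond.

The step drawn here, read from left to right, is a syn elimination of a sulfilimine over five centres, the nitrogen taking the beta hydrogen, giving an alkene and a sulfenamide.

Keeping the pieces straight for later. The left side is one molecule, `CC[S:9]([CH2:6][CH3:8])=[N:3]S(=O)(=O)COC`. C6 and C8 are the two carbons of one ethyl group on S9: C6 is the methylene end, bonded to sulfur, and C8 is the methyl end, which makes it the beta carbon. H8 is one of the three hydrogens on C8. A second ethyl group sits on S9. The nitrogen N3 has a double bond to S9 as drawn and carries a sulfonyl group, whose sulfur bears a methoxymethyl group. All atoms are drawn uncharged, on both sides.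

The right side is two molecules. The first, `[CH2:8]=[CH2:6]`, is ethene, built from C8 and C6, with two hydrogens on each carbon. The second, `CC[S:9][NH:3]S(=O)(=O)COC`, is the sulfenamide, where the sulfur-nitrogen link is drawn single and the former H8 sits on N3. Counting neighbours at the reacting heteroatoms: S9 has three on the left and two on the right, and N3 has two on the left and three on the right.

The class is one in which one molecule becomes two; a single level serves throughout, B3LYP-D3(BJ)/def2-SVP in the gas phase, for geometries and harmonic frequencies too; each reaction energy is the difference between the separate, relaxed molecules of the two sides: what the product side has, less what the reactant side has.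

This step has an electronic reaction energy of 3.5 kcal/mol; with zero-point energy it stands at 0.5 kcal/mol: a correction of -3.0 kcal/mol.

Every vibration keeps some energy even at absolute zero, its zero-point energy, and the correction is the change of that energy; where one molecule splits, some of its vibrations turn into translation and rotation of the two parts, which takes from the product side's zero-point energy.

Across all classes, over 8,900 computed steps in which one molecule becomes two (none larger than 27 non-hydrogen atoms), the corrections centre on a median of -3.7 kcal/mol, with four in five between -5.0 kcal/mol and -2.4 kcal/mol; a step of an unknown class can go by the rule by the count of molecules: take 3.7 kcal/mol off its electronic reaction energy, with a margin of 1.3 kcal/mol.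

Within the class, over 95 counted steps, the correction has its median at -2.6 kcal/mol; -3.0 kcal/mol to -2.3 kcal/mol holds four of five; the step told here stands at the lower end of that range.

The reaction energy with zero-point energy of a further step of this class is estimated as its electronic reaction energy less 2.6 kcal/mol, the margin being 0.4 kcal/mol (how far that range reaches from its median: at least four in five of the counted steps stay within that margin); the two margins come from how far the corrections scatter; the error of the level itself is in neither.

The rule by the count of molecules, worked on this step, gives -0.2 kcal/mol where the calculation has 0.5 kcal/mol: 0.7 kcal/mol apart, inside that rule's margin of 1.3 kcal/mol.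

The class's rule on this step: 3.5 kcal/mol less 2.6 kcal/mol gives 0.9 kcal/mol, which lies 0.4 kcal/mol from the computed 0.5 kcal/mol, inside the class's margin of 0.4 kcal/mol; of the two the class's rule lands nearer.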